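As drawn, `Cl[C:2]#[N+:9][O-:5].COC(=O)[C:3](Br)=[CH2:7]>>COC(=O)[C@@:3]1(Br)[C:2](Cl)=[N:9][O:5][CH2:7]1` puts a chlorine atom on C2 of the one molecule, and a bromine atom and a methyl ester group side by side on C3 of the other. The step drawn here, read from left to right, is a 1,3-dipolar cycloaddition of a nitrile oxide to an alkene.

The nitrile oxide `Cl[C:2]#[N+:9][O-:5]` is an unbranched chain with no hydrogen in it: chlorine on C2, a triple bond from C2 to N9, and a single bond from N9 to O5. N9 carries a formal plus charge and O5 a formal minus charge. C2 and O5 are the two ends of the three-atom unit that reacts, and the chlorine is the one substituent on that unit.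

The alkene `COC(=O)[C:3](Br)=[CH2:7]` has its double bond between C3 and C7, and its two ends are quite different as drawn. C3 bears no hydrogen: it holds the bromine and the carbonyl carbon of the ester group. C7 is a plain methylene end with two hydrogens and no other group.

Two bonds form, and they pair the ends of the two molecules in one particular way: C2-C3 joins the chlorine-bearing carbon to the carbon with bromine and ester, and O5-C7 joins the oxygen to the methylene end. C2-N9 drops from a triple to a double bond, and C3-C7 drops to a single bond.

What is new in `COC(=O)[C@:3]1(Br)[CH2:7][O:5][N:9]=[C:2]1Cl` is a five-membered ring running C3, C2, N9, O5, C7, with the formal charges gone. C3 now bears bromine, the ester group and two ring bonds, and it is drawn as a stereocentre. C2 bears chlorine and a double bond to N9.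

Geometries from B3LYP-D3(BJ)/def2-SVP; on them electronic energies in the gas phase, barriers from the separated molecules. -8.4 kcal/mol: by so much this step's barrier moves from B3LYP/def2-SVP, 12.4 kcal/mol, to B3LYP-D3(BJ)/def2-SVP, 4.0 kcal/mol. For that change the class's median is -7.7 kcal/mol over 1,453 steps computed alike; eight of ten lie between -9.1 kcal/mol and -6.3 kcal/mol; this step lies inside that span. What to allow for on a next step of this class computed alike: 1.4 kcal/mol around the barrier at B3LYP/def2-SVP with the class's median added, as in eight of ten or more of these steps. For this step too the sum came within the allowance: 4.7 kcal/mol, 0.7 kcal/mol from its barrier at B3LYP-D3(BJ)/def2-SVP.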